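Start with what sits on the reacting atoms in `COC(=O)[c:4]1o[cH:1][cH:3][cH:5]1.COC(OC)[CH:7]=[O:2]>>COC(=O)[C@:4]12O[C@H:1]([CH:3]=[CH:5]1)[O:2][C@@H:7]2C(OC)OC`. The ester group stands on C4 of the furan ring, and C1, the other carbon beside the ring oxygen, carries a hydrogen. On the second molecule, C7 is the aldehyde carbon: it is double-bonded to O2 and bears the dimethoxymethyl group. The step drawn here, read from left to right, is a hetero-Diels-Alder reaction of a diene with a heterodienophile.

What has to change? Two bonds form, C4-C7 and C1-O2. C7-O2 drops to a single bond, C5-C3 rises to a double bond, and C4-C5 and C3-C1 drop to single bonds. The transition state is endo, and its reacting atoms form a ring of six atoms.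

How hard should this be? The forecaster reasoned that bonding at C1 and C4 would cost the furan ring its special stabilisation. It argued that a carbonyl pi bond would be a less willing partner than an alkene pi bond. The forecaster thought the ester group on C4 would lower the nucleophilicity of the diene. It judged that the aldehyde would be only modestly electrophilic with no acid present. Joining the ester-bearing C4 to C7 next to the acetal was thought to add further cost. The forecaster concluded that these features would push the barrier upward.

And the overall balance? The forecaster expected a trade: two new sigma bonds would be gained, while a strong carbonyl pi bond and the stabilisation of the furan ring would be lost. It concluded that the balance would lean towards the product side.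

Now you need a yardstick: unless the sentence names something else, read every energy as electronic energy at ωB97M-V/def2-TZVP on geometries from B3LYP-D3(BJ)/def2-SVP in the gas phase and every barrier as measured from the separated molecules. How high is the saddle point? The calculation finds a barrier of 21.1 kcal/mol in electronic energy above the separated molecules at ωB97M-V/def2-TZVP//B3LYP-D3(BJ)/def2-SVP in the gas phase. Concerning that climb, the blind forecast of 30.0 kcal/mol for the barrier in electronic energy above the separated molecules at ωB97M-V/def2-TZVP//B3LYP-D3(BJ)/def2-SVP in the gas phase came out 8.9 kcal/mol too high.

Is that the whole story of the barrier? Take the next kind of energy, and you have a barrier of 22.8 kcal/mol in electronic energy with zero-point energy above the separated molecules at ωB97M-V/def2-TZVP//B3LYP-D3(BJ)/def2-SVP in the gas phase. Then comes a barrier of 22.0 kcal/mol in enthalpy above the separated molecules at ωB97M-V/def2-TZVP//B3LYP-D3(BJ)/def2-SVP in the gas phase.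

What is the free energy of activation? It is the gap between the saddle point and its starting molecules at a given temperature and standard state, the quantity that enters a rate expression. Here you get a barrier of 36.8 kcal/mol in free energy (harmonic, 1 atm) above the separated molecules at ωB97M-V/def2-TZVP//B3LYP-D3(BJ)/def2-SVP in the gas phase. Treat the low modes differently, and you have a barrier of 37.5 kcal/mol in free energy (low modes after Grimme, 1 atm) above the separated molecules at ωB97M-V/def2-TZVP//B3LYP-D3(BJ)/def2-SVP in the gas phase.

And the standard state? The harmonic route gives a barrier of 34.9 kcal/mol in free energy (harmonic, 1 M) above the separated molecules at ωB97M-V/def2-TZVP//B3LYP-D3(BJ)/def2-SVP in the gas phase. The route through the low modes gives a barrier of 35.6 kcal/mol in free energy (low modes after Grimme, 1 M) above the separated molecules at ωB97M-V/def2-TZVP//B3LYP-D3(BJ)/def2-SVP in the gas phase.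

Where does the step lead? The geometry level gives a 15.3 kcal/mol reaction energy in electronic energy between the minima at the two ends of the path at B3LYP-D3(BJ)/def2-SVP in the gas phase. The calculation then has a 7.5 kcal/mol reaction energy in electronic energy between the minima at the two ends of the path at ωB97M-V/def2-TZVP//B3LYP-D3(BJ)/def2-SVP in the gas phase. Next stands a 0.6 kcal/mol reaction energy in electronic energy between the separate, relaxed molecules of the two sides at ωB97M-V/def2-TZVP//B3LYP-D3(BJ)/def2-SVP in the gas phase. For the step as a whole, the blind forecast of -6.0 kcal/mol for the reaction energy in electronic energy between the separate, relaxed molecules of the two sides at ωB97M-V/def2-TZVP//B3LYP-D3(BJ)/def2-SVP in the gas phase came out 6.6 kcal/mol too low.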